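The bonds to be made and broken can be read from `CC(=O)O/[C:6](=[CH:1]\CCC[CH:3]=[CH2:2])[CH:7]=[CH2:4]>>CC(=O)O[C:6]1=[CH:7][CH2:4][CH2:2][C@H:3]2CCC[C@@H:1]21`. Two new bonds arise: C1-C3 forms and C4-C2 forms. No bond breaks outright. C1-C6 drops to a single bond, C7-C4 drops to a single bond and C3-C2 drops to a single bond, while C6-C7 rises to a double bond.

Which parts of the reactant take part? The diene runs C1, C6, C7, C4: double bonds join C1 to C6 and C7 to C4, and a single bond joins C6 to C7. The alkene is C3 and C2, and C2 is its methylene end.

What do these atoms carry? The acetoxy group is bonded through its oxygen to C6, an internal atom of the diene. C1, a terminal atom of the diene, carries a chain of three methylene groups, and that chain ends at C3. C4 and C2 are both methylene ends. So diene and alkene belong to one molecule, and the new bonds close rings within it.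

What rings come out? C1-C3 closes a ring through the chain, and C4-C2 closes another ring through the former diene. The product as drawn is a six-membered carbocycle fused to a five-membered carbocycle. The two rings share the new bond C1-C3, and both of its atoms are stereocentres in the product as drawn. The one carbon-carbon double bond of the product joins C6 and C7, and the acetoxy group stays on C6. The product is an enol acetate.

What shape does the passage take? The transition state of this step is trans.

Energies are electronic, at B3LYP-D3(BJ)/def2-SVP; the barrier is counted from the minimum at the reactant end of the path; each number in a solvent rests on single points at the gas-phase geometries and is set against the gas phase; 0.5 kcal/mol or less counts as about the same.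

The calculation finds a barrier of 20.6 kcal/mol in the gas phase.

For acetonitrile, the conductor-like model raises the barrier by 0.4 kcal/mol; SMD lowers it by 0.1 kcal/mol: both count as about the same as in the gas phase.

For toluene, the conductor-like model raises the barrier by 0.2 kcal/mol; SMD lowers it by 0.3 kcal/mol: both count as about the same as in the gas phase.

Acetonitrile and toluene leave the barrier about where the other does, 0.2 kcal/mol apart, both in the conductor-like model.

Charges are IAO charges.

The labelled atoms are the six carbons C1, C2, C3, C4, C6 and C7 as drawn, where C1-C3 and C4-C2 form, C1-C6, C7-C4 and C3-C2 each drop to a single bond, and C6-C7 rises to a double bond.

Signs aside, the labelled atoms bear about as much charge at the transition state as at the reactant end of the path.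

In every 100 steps computed alike whose labelled atoms bear about as much charge, signs aside, at the transition state, acetonitrile in the conductor-like model lowers the barrier in 46, raises it in 18 and leaves it about the same in 36: this step belongs to the 36 with about the same barrier; in SMD acetonitrile leaves this step's barrier about the same.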